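Look first at what sits around the sulfur. You have a six-membered ring with one sulfur in it, `CC[C:8]1=[CH:1][CH:3]=[CH:9][S:4][C:2]1(C)C`, and S4 has two neighbours: C9, a ring carbon with one hydrogen, and C2, the saturated ring carbon. What sits on C2? Two methyl groups, and no hydrogen at all. The next ring atom, C8, carries an ethyl group and is joined to C1 by a double bond. A second double bond joins C3 and C9.

Now the step as drawn: `CC[C:8]1=[CH:1][CH:3]=[CH:9][S:4][C:2]1(C)C>>CC[C:8](/[CH:1]=[CH:3]\[CH:9]=[S:4])=[C:2](C)C`. The step drawn here, read from left to right, is a six-electron ring opening of a 2H-thiopyran, in which the bond from sulfur to the saturated ring carbon breaks, to an open-chain thiocarbonyl compound with a cis middle double bond.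

What has to change? S4-C2 breaks. S4-C9 rises to a double bond, and C2-C8 and C1-C3 each rise to a double bond as well. C8-C1 and C3-C9 each drop to a single bond.

Two questions stay open for you. How high is the saddle point between these two structures, and how far does that number differ from one level to the next? The saddle point and the minima on both sides were optimised at B3LYP-D3(BJ)/def2-SVP. Every other level here is a single point on those structures.

What follows is electronic energy at B3LYP-D3(BJ)/def2-SVP in the gas phase, with each barrier counted from the reactant at its lowest located minimum, wherever nothing else is named. How high is the saddle point, then? The ring opening comes with a 23.5 kcal/mol barrier at B3LYP-D3(BJ)/def2-SVP in the gas phase, in electronic energy, above the reactant at its lowest located minimum. And the open chain against the ring? Here the calculation has a 16.9 kcal/mol reaction energy at B3LYP-D3(BJ)/def2-SVP in the gas phase, in electronic energy, between the reactant and the product, each at its lowest located minimum.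

Which level comes next? The ring opening now comes with a 29.9 kcal/mol barrier at M06-2X/6-31G(d)//B3LYP-D3(BJ)/def2-SVP in the gas phase, in electronic energy, above the reactant at its lowest located minimum. For the open chain against the ring, you get an 18.9 kcal/mol reaction energy at M06-2X/6-31G(d)//B3LYP-D3(BJ)/def2-SVP in the gas phase, in electronic energy, between the reactant and the product, each at its lowest located minimum. Set against B3LYP-D3(BJ)/def2-SVP, M06-2X/6-31G(d)//B3LYP-D3(BJ)/def2-SVP raises the barrier, counted from the reactant at its lowest located minimum, by 6.4 kcal/mol; both barriers are in electronic energy in the gas phase.

One level remains. Its saddle point stands at a 29.7 kcal/mol barrier at ωB97X-D/def2-SVP//B3LYP-D3(BJ)/def2-SVP in the gas phase, in electronic energy, above the reactant at its lowest located minimum. The open chain against the ring comes out as a 19.7 kcal/mol reaction energy at ωB97X-D/def2-SVP//B3LYP-D3(BJ)/def2-SVP in the gas phase, in electronic energy, between the reactant and the product, each at its lowest located minimum. Set against B3LYP-D3(BJ)/def2-SVP, ωB97X-D/def2-SVP//B3LYP-D3(BJ)/def2-SVP raises the barrier, counted from the reactant at its lowest located minimum, by 6.2 kcal/mol; both barriers are in electronic energy in the gas phase.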